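I start with what is drawn. The reactant is `O=C(O)C[CH:1](O)[N+:8]#[C-:2]`. C1 is a carbon with one hydrogen. It bears a hydroxyl group. It also bears a methylene group, and that methylene leads on to a carboxylic acid group. The fourth partner of C1 is N8. N8 is drawn with a positive formal charge and a triple bond to C2. C2 is the terminal carbon and is drawn with a negative formal charge. It has no partner other than N8.

Now the product, `O=C(O)C[CH:1](O)[C:2]#[N:8]`. The hydroxyl group, the methylene and the acid group stand where they stood. The two-atom unit has turned round. C1 is now joined to C2, and N8 is the terminal atom. The formal charges are gone from the drawing.

I commit to the bond changes. C1-N8 breaks. C1-C2 forms. The triple bond between C2 and N8 is drawn triple on both sides, and I leave it alone. Only three atoms take part, and at the saddle point the reacting atoms C1, C2 and N8 form a ring of three atoms.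

The saddle point and the minima on both sides of it were optimised at B3LYP-D3(BJ)/def2-SVP in the gas phase. Every other level is a single point on those geometries.

What is open? How high is the climb at the level of the geometries? What does each of the other levels give for it? How does the reaction energy come out from level to level? And what does the dispersion term do here?

An energy needs its convention, and I fix it once: unless something else is named, an energy here is an electronic energy at B3LYP-D3(BJ)/def2-SVP in the gas phase, and a barrier is counted from the minimum at the reactant end of the path.

The barriers come before anything else. The calculation finds that on the geometries optimised at B3LYP-D3(BJ)/def2-SVP, the saddle point's and those of the minima on both sides, the barrier in electronic energy above the minimum at the reactant end of the path in the gas phase comes to 39.9 kcal/mol at B3LYP-D3(BJ)/def2-SVP, 40.1 kcal/mol at B3LYP/def2-SVP, 37.3 kcal/mol at M06-2X/def2-TZVP and 35.9 kcal/mol at ωB97M-V/def2-TZVP.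

Next the reaction energies, in the same order of levels. At the level of the geometries the calculation gives a reaction energy in electronic energy between the minima at the two ends of the path at B3LYP-D3(BJ)/def2-SVP in the gas phase that comes to -15.3 kcal/mol. With the dispersion term left out it gives a reaction energy in electronic energy between the minima at the two ends of the path at B3LYP/def2-SVP//B3LYP-D3(BJ)/def2-SVP in the gas phase that comes to -15.5 kcal/mol. The third level gives a reaction energy in electronic energy between the minima at the two ends of the path at M06-2X/def2-TZVP//B3LYP-D3(BJ)/def2-SVP in the gas phase that comes to -15.3 kcal/mol. The fourth gives a reaction energy in electronic energy between the minima at the two ends of the path at ωB97M-V/def2-TZVP//B3LYP-D3(BJ)/def2-SVP in the gas phase that comes to -15.5 kcal/mol.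

Now the shifts of the barrier. As for the dispersion term, at B3LYP-D3(BJ)/def2-SVP, in electronic energy, the D3(BJ) dispersion term moves the barrier, counted from the minimum at the reactant end of the path, by 0.2 kcal/mol, which counts as about the same. Two shifts remain. In electronic energy in the gas phase, the change from B3LYP-D3(BJ)/def2-SVP to M06-2X/def2-TZVP//B3LYP-D3(BJ)/def2-SVP lowers the barrier, counted from the minimum at the reactant end of the path, by 2.6 kcal/mol. In electronic energy in the gas phase, the change from B3LYP-D3(BJ)/def2-SVP to ωB97M-V/def2-TZVP//B3LYP-D3(BJ)/def2-SVP lowers the barrier, counted from the minimum at the reactant end of the path, by 4.0 kcal/mol.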